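Start with the bonds in `C[C:6]([CH:9]=[CH2:5])=[CH2:3].Brc1ccc(C[CH:8]=[O:4])cc1>>C[C:6]1=[CH:9][CH2:5][C@H:8](Cc2ccc(Br)cc2)[O:4][CH2:3]1`: the new bonds are C5-C8 and C3-O4. What happens to the rest of the skeleton? C9-C6 rises to a double bond, while C5-C9, C6-C3 and C8-O4 each drop to a single bond. Now read the product with me. You find a six-membered ring made of C3, O4, C8, C5, C9 and C6, with a methyl group on C6 and the benzyl group carrying the bromine on C8.

The step drawn here, read from left to right, is a hetero-Diels-Alder reaction of a diene with a heterodienophile.

At the transition state the reacting atoms form a ring of six atoms, and the shape is endo. How high is the barrier of this step? And when you say "the barrier", which number do you mean? Keep in mind that every number from here on belongs to one and the same saddle point.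

Before any number, one convention: here the level is ωB97M-V/def2-TZVP//B3LYP-D3(BJ)/def2-SVP in the gas phase, energies are told in electronic energy and a barrier is measured from the separated molecules, save where something else is named. For the saddle point, the calculation gives a barrier that comes to 24.0 kcal/mol in electronic energy above the separated molecules at ωB97M-V/def2-TZVP//B3LYP-D3(BJ)/def2-SVP in the gas phase.

What happens when you count the vibrations at their zero point? The saddle point then carries a barrier that comes to 26.2 kcal/mol in electronic energy with zero-point energy above the separated molecules at ωB97M-V/def2-TZVP//B3LYP-D3(BJ)/def2-SVP in the gas phase. Next you go to enthalpy, and here the step has a barrier that comes to 25.3 kcal/mol in enthalpy above the separated molecules at ωB97M-V/def2-TZVP//B3LYP-D3(BJ)/def2-SVP in the gas phase.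

What about free energy? The computed value is a barrier that comes to 40.1 kcal/mol in free energy (harmonic, 1 atm) above the separated molecules at ωB97M-V/def2-TZVP//B3LYP-D3(BJ)/def2-SVP in the gas phase. And if you treat the low modes differently? For that treatment you read a barrier that comes to 40.7 kcal/mol in free energy (low modes after Grimme, 1 atm) above the separated molecules at ωB97M-V/def2-TZVP//B3LYP-D3(BJ)/def2-SVP in the gas phase.

One choice is left. The standard state of a free energy for dissolved molecules is the fixed reference concentration at which each molecule's free energy is quoted, whereas a gas is referred to a fixed pressure. Change that reference, and the saddle point carries a barrier that comes to 38.2 kcal/mol in free energy (harmonic, 1 M) above the separated molecules at ωB97M-V/def2-TZVP//B3LYP-D3(BJ)/def2-SVP in the gas phase. Put the low-mode treatment back in and you arrive at a barrier that comes to 38.8 kcal/mol in free energy (low modes after Grimme, 1 M) above the separated molecules at ωB97M-V/def2-TZVP//B3LYP-D3(BJ)/def2-SVP in the gas phase.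

Where does the step lead? The step has a -21.2 kcal/mol reaction energy in electronic energy between the minima at the two ends of the path at ωB97M-V/def2-TZVP//B3LYP-D3(BJ)/def2-SVP in the gas phase. The path shows a -20.4 kcal/mol reaction energy in electronic energy between the minima at the two ends of the path at B3LYP-D3(BJ)/def2-SVP in the gas phase.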